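Follow the step `CCOC(=O)/[CH:7]=[CH:6]/[CH2:2][Se@:4](C)=[O:3]>>CCOC(=O)[C@H:7]([CH:6]=[CH2:2])[O:3][Se:4]C` along its path from the reactant end to the product end, and state how high its barrier is.

The reacting atoms form a ring of five atoms: C7, C6, C2, Se4 and O3. In the reactant, C2 is a methylene carbon joined to C6 and to Se4. Se4 also carries a methyl group and the doubly bonded O3. C6 is joined by a double bond to C7, and C7 bears the ester group. O3 and C7 therefore stand at the two ends of the chain O3, Se4, C2, C6, C7, and the reactant has no bond between these two atoms. In the product, C7 bears O3, C6 and the ester group, O3 is singly bonded to Se4, and Se4 keeps its methyl group. C6 and C2 now share a terminal double bond.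

Setting the two sides against each other, C7-O3 forms and C2-Se4 breaks. C7-C6 drops to a single bond, C6-C2 rises to a double bond, and Se4-O3 drops to a single bond.

As drawn, from left to right, this step is a [2,3]-sigmatropic rearrangement of an allylic sulfoxide or selenoxide (the Mislow-Evans type).

Throughout, the level is B3LYP-D3(BJ)/def2-SVP in the gas phase and the energies are given in electronic energy, unless something else is named; a barrier is counted from the minimum at the reactant end of the path. In the same way, bond orders are Wiberg bond orders in the IAO basis.

The pairs to watch along the path are O3 with C7 and C2 with Se4. 49% into the stretch of the path in which the bonds change, the electronic energy at B3LYP-D3(BJ)/def2-SVP in the gas phase stands at 8.3 kcal/mol above the minimum at the reactant end of the path; C7-O3 is 2.23 Å long (bond order 0.24), C2-Se4 is 2.49 Å long (0.44).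

Where does the transition state lie? The transition state lies at 59% of the stretch of the path in which the bonds change.

How far has the change in bonding gone at that saddle point? The two forming and breaking bonds have made 45% of their change in bond order at the transition state, on average: by that measure (under 40% early, over 60% late) it is central; where it lies on the way, in per cent of the stretch, is another measure.

How high is the transition state? The climb comes out as a barrier of 8.9 kcal/mol in electronic energy above the minimum at the reactant end of the path at B3LYP-D3(BJ)/def2-SVP in the gas phase. Beside it stands a barrier of 17.7 kcal/mol in electronic energy above the minimum at the reactant end of the path at ωB97M-V/def2-TZVP//B3LYP-D3(BJ)/def2-SVP in the gas phase. The path runs in one stage.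

Then the same atoms come up once again: O3 with C7, and C2 with Se4. 99% into the stretch of the path in which the bonds change, the electronic energy at B3LYP-D3(BJ)/def2-SVP in the gas phase stands at 3.8 kcal/mol below the minimum at the reactant end of the path; C7-O3 is 1.47 Å long (bond order 0.90), C2-Se4 is 2.99 Å long (0.04). At 99% of that stretch the path is not yet at its end: the energy there lies 7.0 kcal/mol above the minimum at the product end of the path. The step as a whole comes with a reaction energy in electronic energy between the minima at the two ends of the path at B3LYP-D3(BJ)/def2-SVP in the gas phase that comes to -10.8 kcal/mol.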